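As drawn in `N#CC[N:6]=[N+:4]=[N-:1].CCO[C:8](C)=[CH2:3]>>CCO[C@@:8]1(C)[N:6](CC#N)[N:4]=[N:1][CH2:3]1`, a cyanomethyl group sits on N6, an outer nitrogen of the azide chain N6, N4, N1, and the methylene carbon of that group stands between N6 and the cyano group. At the other end of the chain, N1 bears no substituent. On the alkene, C8 bears an ethoxy group, joined through its oxygen, and a methyl group, while C3 bears two hydrogens. The step drawn here, read from left to right, is a 1,3-dipolar cycloaddition of an azide to an alkene.

The azide is drawn with a formal positive charge on N4, a formal negative charge on N1, and double bonds N6-N4 and N4-N1. The alkene has its one double bond between C8 and C3. Two bonds form in this step: N6-C8 and N1-C3. The nitrogen bearing the cyanomethyl group is joined to the carbon bearing the ethoxy and methyl groups, and the unsubstituted nitrogen N1 is joined to the carbon bearing two hydrogens. N6-N4 drops to a single bond, and C8-C3 drops to a single bond. N4-N1 is drawn as a double bond on both sides of the arrow. The cyano group, the ethoxy group and the methyl group take part in none of the bonds that change. At the saddle point the reacting atoms form a ring of five atoms.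

The product has a new five-membered ring of N6, N4, N1, C3 and C8, and it carries no formal charges. In it, C8 bears the ethoxy group, the methyl group, N6 and C3, with one configuration drawn at that carbon.

The geometries come from B3LYP-D3(BJ)/def2-SVP; the barriers, electronic energies in the gas phase, count from the separated molecules. The barrier of this step: 9.5 kcal/mol at B3LYP-D3(BJ)/def2-SVP; 14.2 kcal/mol at B3LYP-D3(BJ)/def2-TZVP; the move, +4.7 kcal/mol. Of its class 443 steps are computed alike: for them that move has a median of +4.2 kcal/mol, and eight of ten lie between +3.4 kcal/mol and +5.3 kcal/mol: this step lies inside that span. For a next step of this class computed alike: add the class's median to the barrier at B3LYP-D3(BJ)/def2-SVP and allow for 1.1 kcal/mol: so near the sum came to the barrier at B3LYP-D3(BJ)/def2-TZVP in eight of ten or more of these steps. This step's own sum, 13.7 kcal/mol, misses its barrier at B3LYP-D3(BJ)/def2-TZVP by 0.5 kcal/mol: within the allowance.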